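How high is the barrier of this step, and how far does that number differ from one level of theory to another?

Start from the drawing, `N#CC[C:9]#[CH:6].C1CO[BH:8]O1>>N#CC[C:9](=[CH2:6])[B:8]1OCCO1`: the bonds to make are C9-B8 and C6-H8, and the bond to break is B8-H8. The step drawn here, read from left to right, is a hydroboration of an alkyne by a free monomeric borane, boron and hydrogen adding to one side over four centres. In the alkyne `[CH:6]#[C:9]CC#N`, C6 is the terminal carbon, and C9 carries the methylene group that bears the cyano group. In `[BH:8]1OCCO1`, B8 is a member of a five-membered ring, bonded to both of its oxygen atoms and to H8. In the product `[CH2:6]=[C:9](CC#N)[B:8]1OCCO1`, B8 stands on C9 and the former H8 stands on C6, and the ring is intact. C9-C6 is drawn triple on the left and double on the right.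

The saddle point of this step and the minima on both sides were optimised at B3LYP-D3(BJ)/def2-SVP, and every other level here is a single point on those geometries. What height does the level of the geometries give? What do the other levels give on the same structures? And how far does each of them lie from that first number?

For the numbers that come now, unless something else is named, an energy here is an electronic energy at B3LYP-D3(BJ)/def2-SVP in the gas phase and a barrier is counted from the separated molecules. For the step as drawn, the calculation gives a barrier of 31.0 kcal/mol at B3LYP-D3(BJ)/def2-SVP in the gas phase, in electronic energy, above the separated molecules.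

Next come the single points, one functional after another. The first of them yields a barrier of 24.3 kcal/mol at PBE0-D3(BJ)/def2-SVP//B3LYP-D3(BJ)/def2-SVP in the gas phase, in electronic energy, above the separated molecules. With the same functional and the other basis set, the saddle point carries a barrier of 28.9 kcal/mol at PBE0-D3(BJ)/def2-TZVP//B3LYP-D3(BJ)/def2-SVP in the gas phase, in electronic energy, above the separated molecules. Then comes a barrier of 29.5 kcal/mol at ωB97X-D/def2-SVP//B3LYP-D3(BJ)/def2-SVP in the gas phase, in electronic energy, above the separated molecules. Next in the series stands a barrier of 33.8 kcal/mol at ωB97M-V/def2-TZVP//B3LYP-D3(BJ)/def2-SVP in the gas phase, in electronic energy, above the separated molecules. The remaining single point yields a barrier of 34.2 kcal/mol at M06-2X/def2-TZVP//B3LYP-D3(BJ)/def2-SVP in the gas phase, in electronic energy, above the separated molecules.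

Now turn to the two ends of the path. The level of the geometries gives a reaction energy of -56.8 kcal/mol at B3LYP-D3(BJ)/def2-SVP in the gas phase, in electronic energy, between the separate, relaxed molecules of the two sides. The first pair of single points gives a reaction energy of -61.4 kcal/mol at PBE0-D3(BJ)/def2-SVP//B3LYP-D3(BJ)/def2-SVP in the gas phase, in electronic energy, between the separate, relaxed molecules of the two sides and a reaction energy of -57.4 kcal/mol at PBE0-D3(BJ)/def2-TZVP//B3LYP-D3(BJ)/def2-SVP in the gas phase, in electronic energy, between the separate, relaxed molecules of the two sides. The second pair gives a reaction energy of -58.4 kcal/mol at ωB97X-D/def2-SVP//B3LYP-D3(BJ)/def2-SVP in the gas phase, in electronic energy, between the separate, relaxed molecules of the two sides and a reaction energy of -53.5 kcal/mol at ωB97M-V/def2-TZVP//B3LYP-D3(BJ)/def2-SVP in the gas phase, in electronic energy, between the separate, relaxed molecules of the two sides. The remaining single point has a reaction energy of -51.7 kcal/mol at M06-2X/def2-TZVP//B3LYP-D3(BJ)/def2-SVP in the gas phase, in electronic energy, between the separate, relaxed molecules of the two sides.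

How far, then, does each single point lie from the barrier we began with? Taking the levels in the same order, from B3LYP-D3(BJ)/def2-SVP to PBE0-D3(BJ)/def2-SVP//B3LYP-D3(BJ)/def2-SVP the barrier, counted from the separated molecules, falls by 6.7 kcal/mol; both barriers are in electronic energy in the gas phase. With the other basis set, from B3LYP-D3(BJ)/def2-SVP to PBE0-D3(BJ)/def2-TZVP//B3LYP-D3(BJ)/def2-SVP the barrier, counted from the separated molecules, falls by 2.1 kcal/mol; both barriers are in electronic energy in the gas phase. For the next level, from B3LYP-D3(BJ)/def2-SVP to ωB97X-D/def2-SVP//B3LYP-D3(BJ)/def2-SVP the barrier, counted from the separated molecules, falls by 1.5 kcal/mol; both barriers are in electronic energy in the gas phase. In the same way, from B3LYP-D3(BJ)/def2-SVP to ωB97M-V/def2-TZVP//B3LYP-D3(BJ)/def2-SVP the barrier, counted from the separated molecules, rises by 2.8 kcal/mol; both barriers are in electronic energy in the gas phase. To finish the series, from B3LYP-D3(BJ)/def2-SVP to M06-2X/def2-TZVP//B3LYP-D3(BJ)/def2-SVP the barrier, counted from the separated molecules, rises by 3.2 kcal/mol; both barriers are in electronic energy in the gas phase.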